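`CC(C)[C:4]([C:3]1=[C:5]([CH3:7])CCC1)=[O:6]>>CC(C)/[C:4](=[C:3]1\CCC[C:5]1=[CH2:7])[OH:6]`

`N#Cc1cccc([C:4]([C:3]2=[C:5]([CH3:7])CCC2)=[O:6])c1>>N#Cc1cccc(/[C:4](=[C:3]2\CCC[C:5]2=[CH2:7])[OH:6])c1`

Taken from left to right as drawn, each of the two reactions is a [1,5] sigmatropic shift of hydrogen from a methyl group, cis to the carbonyl group, to the oxygen of an enone or enal, giving a dienol.

Same in both the isopropyl member and the 3-cyanophenyl member: a five-membered carbon ring whose double bond carries a methyl group and a carbonyl group on neighbouring ring atoms. In labels, each left-hand side has the ring double bond C5-C3, the methyl carbon C7 on C5 with H7 as one of its hydrogens, and the carbonyl carbon C4 on C3, with O6 double-bonded to C4. Each right-hand side is the dienol: C7 is a terminal methylene group on C5, C4 is joined to the ring at C3 by a double bond outside the ring, and O6 is a hydroxyl oxygen on C4. New on the right: H7-O6 forms. Gone from the left: H7-C7 breaks. C7-C5 rises to a double bond, and so does C3-C4. C5-C3 drops to a single bond, and so does C4-O6.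

The one group that is changed is the substituent on C4: isopropyl in the isopropyl member, 3-cyanophenyl in the 3-cyanophenyl member. On both sides of each reaction it sits directly on C4, an atom whose bonds change, and it is next to C3 and O6. The isopropyl group is joined to C4 through its methine carbon, the 3-cyanophenyl group through a phenyl ring carbon. The cyano group stands meta to that carbon, further off from the changing bonds.

Both reaction energies are defined alike: the difference between the reactant and the product, each at its lowest located minimum, with the left-hand side subtracted; the same structures, those optimised at B3LYP-D3(BJ)/def2-SVP, are used at both levels; neither the kind of energy nor the medium changes: each number is an electronic reaction energy in the gas phase; lower means further towards the negative; at 1.0 kcal/mol or less apart, two reaction energies are too close to call.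

For the reaction energy at B3LYP/def2-SVP the calculation returns 13.6 kcal/mol for the isopropyl member and 12.0 kcal/mol for the 3-cyanophenyl member; the difference comes to 1.6 kcal/mol, and the lower value belongs to the 3-cyanophenyl member.

The isopropyl member's reaction energy at B3LYP-D3(BJ)/def2-SVP amounts to 13.4 kcal/mol, the 3-cyanophenyl member's to 12.3 kcal/mol: a difference of 1.1 kcal/mol, and the 3-cyanophenyl member lies lower.

Subtracting the isopropyl member's reaction energy from the 3-cyanophenyl member's gives the energy of a formal exchange: the 3-cyanophenyl member's reaction forwards, the isopropyl member's backwards.

Putting B3LYP-D3(BJ)/def2-SVP in place of B3LYP/def2-SVP shifts the isopropyl member's reaction energy by -0.2 kcal/mol and the 3-cyanophenyl member's by +0.3 kcal/mol; the difference reads -1.6 kcal/mol at B3LYP/def2-SVP and -1.1 kcal/mol at B3LYP-D3(BJ)/def2-SVP and so changes by 0.5 kcal/mol.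

The count for this class covers 148 pairs built from 120 reactions: 0.3 kcal/mol is the median size of a difference's change, 0.3 kcal/mol that of a reaction energy's shift; in eight pairs out of ten the change is 0.9 kcal/mol or less; for the 95 pairs that can be ranked at B3LYP/def2-SVP, the ranking at B3LYP-D3(BJ)/def2-SVP is the same in 77, reversed in none and too close to call in 18; this pair is one of the pairs counted for the class.

In the case of one more pair from this class, the difference at B3LYP/def2-SVP serves as the estimate at B3LYP-D3(BJ)/def2-SVP, to within 0.9 kcal/mol eight times out of ten; the lower member stays the lower in 77 of 95 pairs that can be ranked; single reaction energies are shifted no more than differences in this class: 0.3 kcal/mol against 0.3 kcal/mol in the median; the counts compare one setting with the other and give no verdict on either level.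

Carried over unchanged, this pair's difference would be off by 0.5 kcal/mol, within the 0.9 kcal/mol allowed; and the 3-cyanophenyl member keeps the lower reaction energy from B3LYP/def2-SVP to B3LYP-D3(BJ)/def2-SVP.

How often such an estimate holds was counted on some computed cases of the class; for further cases it may hold less often.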